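Which bonds have to be made and broken in `Cc1ccc(/[N:2]=[CH:7]/[CH:1]=[CH:6]\[O:4][C:5](C)=O)cc1>>Cc1ccc([N:2]([C:5](C)=O)/[CH:7]=[CH:1]\[CH:6]=[O:4])cc1`? N2-C5 forms and O4-C5 breaks. In the chain that links those two atoms, C7-C1 rises to a double bond, C6-O4 rises to a double bond, N2-C7 drops to a single bond and C1-C6 drops to a single bond. Read off the drawing, the acetyl carbon C5 is bonded to O4 on the left and to N2 on the right, and N2 carries the methylphenyl ring on both sides.

The step drawn here, read from left to right, is a 1,5-shift of an acyl group from oxygen to nitrogen.

A sceptic asks where any number for this step comes from before accepting it. The saddle point and the minima on both sides were optimised at B3LYP-D3(BJ)/def2-SVP, and each other level named below is a single point on those geometries. Three things are open for each level: how high is the barrier, what is the reaction energy, and what is the shift against the geometry's own level?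

Unless something else is named, an energy here is an electronic energy at B3LYP-D3(BJ)/def2-SVP in the gas phase, and a barrier is counted from the reactant at its lowest located minimum.

What has to be known comes in that order, starting from the geometry's own level. The step has to cross a barrier of 12.7 kcal/mol in electronic energy above the reactant at its lowest located minimum at B3LYP-D3(BJ)/def2-SVP in the gas phase. And the two ends of the step? Between them lies a reaction energy of -6.3 kcal/mol in electronic energy between the separate, relaxed molecules of the two sides at B3LYP-D3(BJ)/def2-SVP in the gas phase.

Now keep the basis set and change the name in front of it: what does PBE0-D3(BJ)/def2-SVP make of the same structures? The single points yield a barrier of 12.0 kcal/mol in electronic energy above the reactant at its lowest located minimum at PBE0-D3(BJ)/def2-SVP//B3LYP-D3(BJ)/def2-SVP in the gas phase. For the two ends they yield a reaction energy of -6.9 kcal/mol in electronic energy between the separate, relaxed molecules of the two sides at PBE0-D3(BJ)/def2-SVP//B3LYP-D3(BJ)/def2-SVP in the gas phase. What is the shift? In electronic energy in the gas phase, the change from B3LYP-D3(BJ)/def2-SVP to PBE0-D3(BJ)/def2-SVP//B3LYP-D3(BJ)/def2-SVP moves the barrier, counted from the reactant at its lowest located minimum, by 0.8 kcal/mol, which counts as about the same.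

Two levels remain, and they share one basis set. Take them one at a time, with the same three questions. The first of the pair assigns the step a barrier of 17.1 kcal/mol in electronic energy above the reactant at its lowest located minimum at M06-2X/def2-TZVP//B3LYP-D3(BJ)/def2-SVP in the gas phase. Its figure for the two ends is a reaction energy of -3.5 kcal/mol in electronic energy between the separate, relaxed molecules of the two sides at M06-2X/def2-TZVP//B3LYP-D3(BJ)/def2-SVP in the gas phase. And the shift? In electronic energy in the gas phase, the change from B3LYP-D3(BJ)/def2-SVP to M06-2X/def2-TZVP//B3LYP-D3(BJ)/def2-SVP raises the barrier, counted from the reactant at its lowest located minimum, by 4.3 kcal/mol.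

The last level still has to be heard on all three counts. It assigns the step a barrier of 16.0 kcal/mol in electronic energy above the reactant at its lowest located minimum at ωB97X-D/def2-TZVP//B3LYP-D3(BJ)/def2-SVP in the gas phase. Its figure for the two ends is a reaction energy of -6.6 kcal/mol in electronic energy between the separate, relaxed molecules of the two sides at ωB97X-D/def2-TZVP//B3LYP-D3(BJ)/def2-SVP in the gas phase. The remaining question is the shift against the geometry's own level. In electronic energy in the gas phase, the change from B3LYP-D3(BJ)/def2-SVP to ωB97X-D/def2-TZVP//B3LYP-D3(BJ)/def2-SVP raises the barrier, counted from the reactant at its lowest located minimum, by 3.3 kcal/mol.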